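The bonds that form and break are what I want you to look at first, and here is the whole step as drawn: `Cn1ccc2ccc(/C=C3\CCc4cc[c:4]([I:1])cc4C3=O)cc21.[Cu:3]<-1(<-[n]2c(-c3[n]1cccc3)cccc2)[N:2]1C(=O)CCC1>>[Cu:3]<-1(<-[n]2ccccc2-c2[n]1cccc2)([I:1])([c:4]1cc2c(cc1)CC/C(=C\c1ccc3ccn(c3c1)C)C2=O)[N:2]1CCCC1=O`

In the drawing Cu3-C4 and Cu3-I1 form, and C4-I1 breaks. Both geometries and energies were taken from OrbMol v2, which is a neural network potential. Arrows in the drawing mark ligands that give both electrons of the bond. The ligands on Cu3 at the start include bipyridine and a deprotonated pyrrolidinone. N2 sits in a five-membered ring next to a carbonyl carbon, and the drawing after the step keeps N2 and both pyridine rings on Cu3. The organic partner is an aryl iodide: I1 sits on C4 of a benzene ring, that ring is fused to a six-membered ketone ring, and the ketone ring carries a carbon-carbon double bond out to a methylindole. The ketone, the double bond and the indole stay untouched from start to end. The atoms to watch are Cu3, C4 and I1, with N2 as a neighbour on the metal. What happens here is the cleavage of an aryl-halogen bond at a neutral copper complex, an oxidative addition.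

The drawing leaves some things open. Do the partners lie apart or as a pair at the start? Does the iodide already sit on Cu3 at that stage? Which spin state does the complex carry? Here are the answers. At the start the two drawn molecules form one complex. The aryl halide is not yet bound to Cu3 at the start, and its approach is part of the climb. The complex was taken as a singlet throughout.

Now the shape, starting with the bond that goes. At the transition state C4-I1 is 2.45 Å; it is 2.09 Å before the step and 3.04 Å after the step. The new bonds to the metal come next. Cu3-C4 is 2.02 Å at the saddle and 1.90 Å after the step, and Cu3-I1 is 2.51 Å at the saddle point and 2.49 Å after the step. Then look at the angles around the metal. The angle C4-Cu3-I1 goes from 64° at the saddle point to 87° after the step. The angle N2-Cu3-C4 moves from 93° in the transition structure to 84° after the step. Cu3-N2 goes from 1.97 Å in the transition structure to 1.90 Å after the step.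

On to the energies. OrbMol v2 aims to copy ωB97M-V/def2-TZVPD; a small network trained at this level on similar steps corrected its electronic energies. Zero-point energy is left out of the electronic energies. The scale is gas-phase electronic energy, from the starting minimum. The path goes through a saddle point 25.7 kcal/mol above the start. A single arrangement and conformer of the partners was followed, and a lower one may exist. The second minimum sits 21.4 kcal/mol above the first. The complex after the step then faces an activation barrier of 4.3 kcal/mol for the way back. One nitrogen of the chelating ligand is held only loosely by copper once this step has ended.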